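Start with the groups at the reacting atoms in `C1CC1[N+:4](=[CH2:1])[O-:3].CC/[CH:6]=[N:7]/C>>CC[C@H:6]1[CH2:1][N:4](C2CC2)[O:3][N:7]1C`: a cyclopropyl group sits on N4 of the nitrone, C1 next to it is a bare methylene end with two hydrogens, and in the imine C6 carries an ethyl group and one hydrogen while N7 carries a methyl group. The step drawn here, read from left to right, is a 1,3-dipolar cycloaddition of a nitrone to an imine. This way round is one of two ways in which these two partners could add; calculation alone does not settle which way such partners take in an experiment. In the nitrone, N4 has the formal positive charge and is double-bonded to C1; O3, singly bonded to N4, has the formal negative charge. In the imine, C6 is double-bonded to N7. Two bonds form: C1-C6 links the two carbons, and O3-N7 links the nitrone oxygen to the imine nitrogen. C1-N4 drops to a single bond, and C6-N7 drops to a single bond. New in the product is a neutral five-membered ring in which O3 stands between two nitrogens, N4 and N7 each have three single bonds, C1 is a ring methylene, and C6 is a stereocentre bearing the ethyl group and one hydrogen, with one configuration drawn. Barriers from the separated molecules, in electronic energy, in the gas phase, on geometries optimised at B3LYP-D3(BJ)/def2-SVP. This step's numbers are for its exo transition state. +4.2 kcal/mol: by so much this step's barrier moves from B3LYP-D3(BJ)/def2-SVP, 24.1 kcal/mol, to B3LYP-D3(BJ)/def2-TZVP, 28.3 kcal/mol. The moves of 65 steps computed alike in its class have the median +5.2 kcal/mol; eight of ten of those steps lie between +4.1 kcal/mol and +6.7 kcal/mol: this step lies inside that span. Take what B3LYP-D3(BJ)/def2-SVP gives for the barrier of a next step computed alike, add the class's median, and the result estimates the B3LYP-D3(BJ)/def2-TZVP barrier within an allowance of 1.5 kcal/mol: for eight of ten or more of the counted steps the allowance was enough. If nothing is added, this step's barrier at B3LYP-D3(BJ)/def2-SVP is 4.2 kcal/mol off the one at B3LYP-D3(BJ)/def2-TZVP; the class's median added gives a sum of 29.3 kcal/mol, 1.0 kcal/mol away: within the allowance. This step is not among the 65 steps counted.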